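Look first at what sits on the reacting atoms in this reaction: `C[C:2](N)=[N+:9]=[CH-:8].C[CH2:6]C>>C[C:2](N)([N:9]=[CH2:8])[CH:6](C)C`. On the left, C2 carries a methyl group and an amino group, and a double bond joins it to N9. N9 holds the formal positive charge and has a second double bond, to C8. C8 carries one hydrogen and the formal negative charge. The partner is propane, and its central carbon C6 carries two methyl groups and two hydrogens, of which H6 is the one that travels.

Now read the right-hand side. What has become of C2? It has four single bonds: to the methyl group, the amino group, N9 and C6, which now stands at the centre of an isopropyl group. And C8? It has two hydrogens and is double-bonded to N9, and the formal charges are gone.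

You can list the changes from that. C8-H6 forms. C2-C6 forms. C6-H6 breaks. C2-N9 drops to a single bond.

What is open? Where on the path does the transition state lie? How high is it? Do these bonds change together or one after the other?

Two conventions come now. What follows is electronic energy at B3LYP-D3(BJ)/def2-SVP in the gas phase wherever nothing else is named, with each barrier counted from the complex of the two partners. Also, by bond order is meant the Wiberg bond order in the IAO basis.

Keep your eye on three distances: C8-H6, C2-C6 and C6-H6. Begin with a point near the start of the stretch. In the calculation, at 1% of the stretch of the path in which the bonds change the electronic energy at B3LYP-D3(BJ)/def2-SVP in the gas phase is 15.1 kcal/mol above the complex of the two partners, with C8-H6 at 1.83 Å (bond order 0.08), C2-C6 at 2.92 Å (0.02), C6-H6 at 1.11 Å (0.87).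

Next, the saddle point. Where does it lie? The transition state lies at 24% of the stretch of the path in which the bonds change, and judged by how far the bond changes have come, the transition state is central. How high is it? The climb comes out as a 34.8 kcal/mol barrier in electronic energy above the complex of the two partners at B3LYP-D3(BJ)/def2-SVP in the gas phase. Beside it stands a 38.5 kcal/mol barrier in electronic energy above the complex of the two partners at ωB97M-V/def2-TZVP//B3LYP-D3(BJ)/def2-SVP in the gas phase. How many stages does the path have? The path has a single stage.

Now take the bonds in pairs at the saddle point. At the transition state, C8-H6 is further along than C2-C6, and C8-H6 and C6-H6 are about equally far along at the transition state. The third pair? At the transition state, C2-C6 is less advanced than C6-H6. Then follow each bond along the whole stretch. C8-H6 reaches half of its change at 22% of the stretch of the path in which the bonds change, C6-H6 reaches half of its change at 23% of that stretch, and C2-C6 reaches half of its change at 42% of that stretch.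

One more place to look at: does C6 still hold H6 there, and how close has C6 come to C2? At 50% of the stretch of the path in which the bonds change the electronic energy at B3LYP-D3(BJ)/def2-SVP in the gas phase is 23.5 kcal/mol above the complex of the two partners, with C8-H6 at 1.11 Å (bond order 0.88), C2-C6 at 2.57 Å (0.52), C6-H6 at 1.97 Å (0.06).

The point at 50% of that stretch is not the path's end: its energy stands 62.1 kcal/mol above the minimum at the product end of the path. The calculation gives a reaction energy of -38.6 kcal/mol in electronic energy between the minima at the two ends of the path at B3LYP-D3(BJ)/def2-SVP in the gas phase.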